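The structures of `CS(=O)(=O)[C-:2]([N+:6](C)=[CH2:9])[C:3](C1CC1)=[O:4]>>CS(=O)(=O)[C:2]1=[C:3](C2CC2)[O:4][CH2:9][N:6]1C` place a methylsulfonyl group on C2 and a cyclopropyl group on C3, the carbonyl carbon. The step drawn here, read from left to right, is a ring closure of an acyl azomethine ylide to a 4-oxazoline. In the reactant, `[CH2:9]=[N+:6](C)[C-:2]([C:3](=[O:4])C1CC1)S(C)(=O)=O`, C2 carries a formal negative charge and N6 a formal positive charge, and the molecule as a whole is neutral. N6 bears a methyl group and is doubly bonded to C9, a methylene end. C3 is doubly bonded to O4, the carbonyl oxygen. O4 and C9 stand at the two ends of a chain through C3, C2 and N6. The product, `C[N:6]1[CH2:9][O:4][C:3](C2CC2)=[C:2]1S(C)(=O)=O`, has no formal charges and holds a five-membered ring made of C2, C3, O4, C9 and N6. One bond is new on the product side: C9-O4, which joins the carbonyl oxygen to the methylene end and closes the ring. No bond is broken as drawn, and the other changes are changes of multiplicity. C3-O4 drops to a single bond, N6-C9 drops to a single bond, and C2-C3 rises to a double bond. The methylsulfonyl and cyclopropyl groups of the product stand on the two carbons of that double bond. Each reaction energy is the difference between the reactant and the product, each at its lowest located minimum: what the product side has, less what the reactant side has; energies, geometries and harmonic frequencies alike come from B3LYP-D3(BJ)/def2-SVP, gas phase; throughout this class one molecule becomes another. The electronic reaction energy of this step, -9.9 kcal/mol, becomes -8.6 kcal/mol with zero-point energy: the correction amounts to +1.3 kcal/mol. Zero-point energy is what vibrations hold even at absolute zero, and the correction is its change from the reactant side to the product side; the number of molecules stays the same, so no free motion is traded for vibration: the correction comes from vibrations that have grown stiffer or softer. Over all 17,607 computed steps in which one molecule becomes another, whatever their class, none larger than 26 non-hydrogen atoms, the corrections have their median at 0.0 kcal/mol; -0.9 kcal/mol to +1.9 kcal/mol holds four in five; for a step whose class is not counted, that gives the rule by the count of molecules: the electronic reaction energy as it stands, margin 1.9 kcal/mol. +1.1 kcal/mol is the median correction of 55 counted steps of this one class; four in five of them lie from +0.9 kcal/mol to +1.3 kcal/mol; this step lies at the upper end of that range. On a further step of the class the estimate of the reaction energy with zero-point energy is its electronic reaction energy plus 1.1 kcal/mol, with a margin of 0.2 kcal/mol, and at least four in five of the counted corrections lie that near the median; what the margin covers is the correction's spread, not the error of a reaction energy. Here the rule by the count of molecules leaves -9.9 kcal/mol as it stands, and the calculation gives -8.6 kcal/mol: a gap of 1.3 kcal/mol, inside that rule's margin of 1.9 kcal/mol. Worked with the class's median, -9.9 kcal/mol plus 1.1 kcal/mol comes to -8.8 kcal/mol, which lies 0.2 kcal/mol from the computed -8.6 kcal/mol, inside the class's margin of 0.2 kcal/mol; of the two the class's rule lands nearer.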